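Look at the board with me and start with what hangs on the ring: `COC[c:7]1[n:6][n:5](C)[c:2](=O)[o:8]1>>COC[C:7]#[N+:6][N-:5]C.O=[C:2]=[O:8]`. On C7 sits a methoxymethyl group, joined through its methylene carbon, and the ether oxygen stands on that methylene. On N5 sits a methyl group. What does C2 carry? A carbonyl oxygen outside the ring, and C2 stands between N5 and O8. And N6? It carries no group at all; its two neighbours are C7 and N5. O8 carries nothing either, and it links C2 to C7. Count round the ring of the reactant and you reach five atoms: two carbons, two nitrogens and one oxygen.

Now go to the right-hand side of the arrow. Where do your labelled atoms end up? C7, N6 and N5 stay joined in an open chain, with the methoxymethyl group on C7 and the methyl group on N5, just as they stood in the ring. In this chain N6 bears a formal positive charge and N5 a formal negative charge. C2, O8 and the carbonyl oxygen make up the second product, carbon dioxide.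

The step drawn here, read from left to right, is a loss of carbon dioxide from a 1,3,4-oxadiazol-2(3H)-one to a nitrile imine.

What has to change to get you from the left side to the right side? The ring must be cut in two places. C7-O8 breaks. N5-C2 breaks. That makes two bonds that break and none that forms, in the same step: one molecule goes in and two molecules come out. Now count neighbours. C7 has three in the ring and two in the chain, where it keeps N6 and the methylene carbon. N5 also goes from three neighbours to two, keeping N6 and its methyl group. C2 goes from three neighbours to two, and both of those are oxygens. What do the remaining bonds look like? C7-N6 is drawn as a triple bond in the nitrile imine. C2-O8 rises to a double bond in carbon dioxide, and it stands there beside the carbonyl group that C2 brought with it. N6 and N5 stay bonded to each other on both sides of the arrow.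

A bond's progress is the share made of its change in Wiberg bond order from end to end of the path; the energies, electronic, in the gas phase, at B3LYP-D3(BJ)/def2-SVP, count from the minimum at the reactant end of the path. 52.4 kcal/mol up to the saddle point, +40.0 kcal/mol from end to end of the path. The saddle point in numbers: C7-O8 2.47 Å (bond order 0.11) and N5-C2 1.66 Å (bond order 0.61). At the saddle point the two breaking bonds have come 69% of their way on the mean; its class, 89 steps computed alike, has a median of 70%, with eight of ten from 68% to 70%: this step lies at the lower edge of that span, within a point of its end. Cut in two at their median reaction energy, +38.3 kcal/mol, these steps stand so: the less uphill half has its saddle points at a median of 70%, the other half at 69%: within a point of each other: in this class the two halves do not part; this step is of the more uphill half. Three classes computed alike, in the order of their median reaction energies, each with that median and with the median of how far the bonds have come at its saddle points: 55 steps of the kind a 1,3-dipolar cycloaddition of a nitrile sulfide to a nitrile: -51.7 kcal/mol, 20%; 337 steps of the kind a retro-Diels-Alder loss of dinitrogen from a 3,6-dihydropyridazine to a diene: -31.5 kcal/mol, 39%; this step's own class, 89 steps: +38.3 kcal/mol, 70%. In 99 of every 100 steps of this step's class the bond that stands in C7-O8's place is further along at the saddle point than the one in N5-C2's, in 0 the other way round; in 1 the two are level or no call can be made; in this step C7-O8 is the further along. Eight of ten or more of the steps of this step's class keep within 2 points of its median; allow for as much on a next step of the class.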